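Notes on one saddle point and its many barriers. In `c1csc([C:1]#[N+:3][O-:6])c1` the thienyl ring sits on C1, C1 is bonded to N3, and N3 carries O6. In `CO/[CH:7]=[CH:5]/C#N` the methoxy group sits on C7 and the cyano group on C5, with C7 and C5 joined by the double bond. The product as drawn is `CO[C@@H:7]1[C:1](c2cccs2)=[N:3][O:6][C@H:5]1C#N`. C1-C7 forms and O6-C5 forms, so a ring of five atoms closes through C1, N3, O6, C5 and C7. C7-C5 drops to a single bond, and C1-N3 drops from a triple to a double bond.

As drawn, from left to right, this step is a 1,3-dipolar cycloaddition of a nitrile oxide to an alkene.

How high is the barrier of this step? What happens to that number when the kind of energy changes, and when the zero of the count moves? What follows is electronic energy at ωB97M-V/def2-TZVP on geometries from B3LYP-D3(BJ)/def2-SVP in the gas phase, with each barrier counted from the separated molecules, wherever nothing else is named. In the calculation the step has an 18.5 kcal/mol barrier in electronic energy above the separated molecules at ωB97M-V/def2-TZVP//B3LYP-D3(BJ)/def2-SVP in the gas phase.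

Now the kinds of energy, one at a time, staying with the separated molecules as zero. Zero-point energy is the vibrational energy that a molecule retains in its lowest vibrational state. Including it, the step has an 18.9 kcal/mol barrier in electronic energy with zero-point energy above the separated molecules at ωB97M-V/def2-TZVP//B3LYP-D3(BJ)/def2-SVP in the gas phase. Next on my list comes an 18.5 kcal/mol barrier in enthalpy above the separated molecules at ωB97M-V/def2-TZVP//B3LYP-D3(BJ)/def2-SVP in the gas phase. Then the count changes character, with a 31.7 kcal/mol barrier in free energy (harmonic, 1 atm) above the separated molecules at ωB97M-V/def2-TZVP//B3LYP-D3(BJ)/def2-SVP in the gas phase. Swapping in the other treatment of the low modes brings a 32.5 kcal/mol barrier in free energy (low modes after Grimme, 1 atm) above the separated molecules at ωB97M-V/def2-TZVP//B3LYP-D3(BJ)/def2-SVP in the gas phase. Now the standard state changes, and the harmonic treatment shows a 29.8 kcal/mol barrier in free energy (harmonic, 1 M) above the separated molecules at ωB97M-V/def2-TZVP//B3LYP-D3(BJ)/def2-SVP in the gas phase. The treatment of low modes after Grimme, on that same standard state, shows a 30.6 kcal/mol barrier in free energy (low modes after Grimme, 1 M) above the separated molecules at ωB97M-V/def2-TZVP//B3LYP-D3(BJ)/def2-SVP in the gas phase.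

From where is all this counted? So far the zero has been the separated molecules. The two partners also form a complex, and that minimum is a zero of its own. How far apart do the two zeros lie? Counted from the complex of the two partners the barrier in electronic energy at B3LYP-D3(BJ)/def2-SVP in the gas phase is 7.9 kcal/mol higher than counted from the separated molecules. The depth of the complex is no sharp number here: in a double-zeta basis close partners borrow each other's basis functions, and that lowers both the complex and the transition state by a few kcal/mol against the separated molecules. The step also has a 24.3 kcal/mol barrier in electronic energy above the complex of the two partners at ωB97M-V/def2-TZVP//B3LYP-D3(BJ)/def2-SVP in the gas phase. On the free-energy side the same complex gives a 27.1 kcal/mol barrier in free energy (harmonic, 1 M) above the complex of the two partners at ωB97M-V/def2-TZVP//B3LYP-D3(BJ)/def2-SVP in the gas phase.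

Last, where the step leads. The path ends with a reaction energy that comes to -21.5 kcal/mol in electronic energy between the minima at the two ends of the path at B3LYP-D3(BJ)/def2-SVP in the gas phase. The path also has a reaction energy that comes to -32.7 kcal/mol in electronic energy between the minima at the two ends of the path at ωB97M-V/def2-TZVP//B3LYP-D3(BJ)/def2-SVP in the gas phase.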